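`[C:6]([CH3:3])(=[O:7])[NH:4][c:2]1[s:1]c(C#N)c(-c2cc(C(F)(F)F)cc(c2)C(F)(F)F)c1C#N`

We begin at C6, which carries the methyl C3 and the carbonyl oxygen O7, and at N4, which carries H4 and the ring carbon C2. C2 belongs to a thiophene ring, bonded to S1, and further round that ring sit cyano groups and a phenyl ring bearing trifluoromethyl groups.

`[C:6]([CH3:3])(=[O:7])[NH:4][c:2]1[s:1]c(C#N)c(-c2cc(C(F)(F)F)cc(c2)C(F)(F)F)c1C#N`

The moving part is C6-N4. The motion is a rotation around the bond from carbon to nitrogen in an N-aryl amide. No bond forms or breaks, and start and end are drawn alike. A neural network potential named OrbMol v2 supplied both energies and geometries.

The forecaster had the kind of step, the drawing and a short note on the start, and no number. The forecaster took C6-N4 as a partial double bond, held by donation of the nitrogen lone pair into the carbonyl, and began from an ordinary secondary amide barrier. The electron-poor thiophene already shared that lone pair through C2, the forecaster reasoned, and at the top the lone pair could give itself fully to the ring, which brought the barrier down. Against that, the forecaster counted the attractive contact of O7 with S1, the amide lying flat with the ring, and H4 pointing toward the neighbouring cyano group, all lost on rotation, and these gave a little back. The methyl C3 and the slim cyano group looked too small to matter at the top. The forecaster therefore settled below the baseline and pictured C6-N4 stretching almost to a single bond, held just short of one by the still planar carbonyl carbon C6.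

We put the energies on the board first. Gas-phase electronic energy is meant, counted from the first minimum. We read off a barrier of 11.6 kcal/mol. One starting conformer lies behind the barrier. For the barrier the forecast was 16.0 kcal/mol, 4.4 kcal/mol too high. The end minus the start comes to 0.7 kcal/mol, and the two count as level. OrbMol v2 approximates ωB97M-V/def2-TZVPD.

Now we walk the atoms through the turn. At the outset C2 stands on the side of O7, and at the finish H4 does. The torsion angle O7-C6-N4-C2 moves from about 0° at the outset to -73° at the top and to about 175° at the finish, and the torsion O7-C6-N4-H4 passes from about 175° through 61° at the top to about 5°. At the top both groups on N4 lean toward O7, one on each face of the carbonyl plane. C6-N4 is 1.40 Å at the outset, 1.48 Å at the top and 1.40 Å at the finish. The guess of 1.44 Å for the axis at the saddle point came out 0.04 Å too short. The angle sum at N4 reads about 345° at the top, against 360° at the outset and 359° at the finish. N4-C2 turns as well on the way: at the outset the twist about N4-C2 (zero when flat) is about 60°, at the top about 25°, at the finish about 65°. The forecaster's picture of the amide lying flat with the ring at the outset was wrong for this starting conformer.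

We finish the tour at the carbonyl carbon. C6-O7 is 1.20 Å at the outset, 1.19 Å at the top and 1.21 Å at the finish. At the top C6-C3 comes to 1.49 Å; it is 1.50 Å at the outset and 1.50 Å at the finish. We mark a further route on the board. Only one of the two ways over the top was calculated.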